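As drawn in `C[C:7]#[N+:3][N-:5][C:9](c1ccc(Br)cc1)=[O:8]>>C[c:7]1[n:3][n:5][c:9](-c2ccc(Br)cc2)[o:8]1`, a methyl group sits on C7 and a para-bromophenyl group sits on C9, which also carries the carbonyl oxygen O8. As drawn, from left to right, this step is a ring closure of an N-acyl nitrile imine to a 1,3,4-oxadiazole. On the left stands `C[C:7]#[N+:3][N-:5][C:9](=[O:8])c1ccc(Br)cc1`, an open chain of five atoms running C7, N3, N5, C9, O8, with the methyl and para-bromophenyl groups as its two substituents. The reactant is neutral overall and carries two formal charges, a positive one on N3 and a negative one on N5. C7 and O8 are the two ends of this chain, and the left side has no bond between them. On the right stands `C[c:7]1[n:3][n:5][c:9](-c2ccc(Br)cc2)[o:8]1`, in which the same five atoms make up a five-membered ring holding one oxygen and two nitrogens. One bond is new on the product side: C7-O8, which closes the ring. O8, bonded to C9 alone in the reactant, is bonded to both C7 and C9 in the product. No bond of the left side is gone on the right; the other differences in the drawing lie in bond multiplicity. Written with localised bonds, the ring shows C9-O8 as a bond that drops to a single bond, and N5-C9 as one that rises to a double bond. C7-N3, triple on the left, is drawn double in the ring. The product is drawn with no formal charge on any atom. The geometries, the harmonic frequencies and the energies all come from one level, B3LYP-D3(BJ)/def2-SVP in the gas phase; each reaction energy is the difference between the reactant and the product, each at its lowest located minimum: what the product side has, less what the reactant side has; in this class one molecule becomes another. The correction of this step is +1.8 kcal/mol: its reaction energy is -31.4 kcal/mol in electronic energy and -29.6 kcal/mol with zero-point energy. With the count of molecules unchanged no vibration is won from free motion or lost to it; each vibration holds zero-point energy even at absolute zero, and the correction comes from how stiff the vibrations are on either side. Over 14,077 computed steps of every class in which one molecule becomes another (up to 26 non-hydrogen atoms), the correction has a median of 0.0 kcal/mol, and four in five lie between -0.9 kcal/mol and +1.8 kcal/mol; where no class is known, nothing is added to the electronic reaction energy; keep a margin of 1.8 kcal/mol. Narrowed to this class (134 counted steps) the median correction is +1.6 kcal/mol and four in five fall between +1.5 kcal/mol and +1.9 kcal/mol; the step told here stands inside that range. On a further step of the class the estimate of the reaction energy with zero-point energy is its electronic reaction energy plus 1.6 kcal/mol, give or take 0.3 kcal/mol, as far as that range reaches from the median; such a margin covers the correction alone and says nothing of how accurate either reaction energy is. Here the rule by the count of molecules leaves -31.4 kcal/mol as it stands, and the calculation gives -29.6 kcal/mol: a gap of 1.8 kcal/mol, inside that rule's margin of 1.8 kcal/mol. By the class's median, -31.4 kcal/mol plus 1.6 kcal/mol, the estimate for this step is -29.8 kcal/mol: a gap of 0.2 kcal/mol to the computed -29.6 kcal/mol, inside the class's margin of 0.3 kcal/mol; on this step the class's rule is the closer of the two. B3LYP-D3(BJ)/def2-SVP puts this step's electronic reaction energy too high: on the same geometries ωB97M-V/def2-TZVP gives -39.5 kcal/mol.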